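`C[N:8]1[C:5](=[O:7])[C:1](=O)[C:6](Cl)=[C:2]1C1OCCO1`

When the group on C2 of this ring is changed, what happens to the barrier for losing carbon monoxide?

Begin with the drawing. One member is `C[N:8]1[C:5](=[O:7])[C:1](=O)[C:6](Cl)=[C:2]1C1OCCO1` and the other is `C[N:8]1[C:5](=[O:7])[C:1](=O)[C:6](Cl)=[C:2]1c1c(F)c(F)c(F)c(F)c1F`. Walk round the five-membered ring of either one: N8 carries a methyl group, C5 and C1 are both carbonyl carbons, C6 carries the chlorine, and C2 is bonded back to N8. The one change sits on C2, a 1,3-dioxolan-2-yl group in one member and a pentafluorophenyl group in the other.

The step, drawn for the 1,3-dioxolan-2-yl member, is `C[N:8]1[C:5](=[O:7])[C:1](=O)[C:6](Cl)=[C:2]1C1OCCO1>>C/[N:8]=[C:2](\C1OCCO1)[C:6](Cl)=[C:1]=O.[C-:5]#[O+:7]`. N8-C5 breaks and C5-C1 breaks, so C5 leaves with O7 as carbon monoxide. N8-C2 rises to a double bond, C6-C2 drops to a single bond, C1-C6 rises to a double bond, and C5-O7 rises to a triple bond. C2 keeps its three neighbours, and N8 beside it loses its bond to C5.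

The forecaster pictured the nitrogen lone pair pushing into C2 as the ring bonds to C5 loosen. It reasoned that C2 would carry some positive character and that the group on C2 would answer that demand. The forecaster judged that the 1,3-dioxolan-2-yl group would have no pi system to offer the new carbon-nitrogen double bond. It reasoned that the pentafluorophenyl ring would still overlap with that forming bond, and that this conjugation would lower the transition state relative to the closed reactant. The forecaster concluded that the pentafluorophenyl member would have the lower barrier. It expected the gap to be limited because both groups would be electron poor and the aryl ring would be twisted.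

Unless something else is named, an energy here is an electronic energy at ωB97M-V/def2-TZVP on geometries from B3LYP-D3(BJ)/def2-SVP in the gas phase and a barrier is counted from the reactant at its lowest located minimum. On the ordering of the two members, the blind forecast that the pentafluorophenyl member would have the lower barrier holds: the barrier in electronic energy above the reactant at its lowest located minimum at ωB97M-V/def2-TZVP//B3LYP-D3(BJ)/def2-SVP in the gas phase for the 1,3-dioxolan-2-yl member, 50.2 kcal/mol, is higher than that for the pentafluorophenyl member, 45.6 kcal/mol. The blind forecast of 1.5 kcal/mol for the gap by which the pentafluorophenyl member would lie below the other, both barriers taken in electronic energy above the reactant at its lowest located minimum at ωB97M-V/def2-TZVP//B3LYP-D3(BJ)/def2-SVP in the gas phase, came out 3.1 kcal/mol too small. Going from one member to the other, the calculation says that the barrier in electronic energy above the reactant at its lowest located minimum at ωB97M-V/def2-TZVP//B3LYP-D3(BJ)/def2-SVP in the gas phase of the 1,3-dioxolan-2-yl member lies 4.6 kcal/mol above that of the pentafluorophenyl member.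

Look at each transition state next. The charges are IAO charges and the bond orders are of Wiberg's kind, in the IAO basis, at B3LYP-D3(BJ)/def2-SVP. N8 is bonded directly to C2, and the bond to ask about is N8-C5. The optimised saddle points show lengths of 2.18 Å for N8-C5 and 2.38 Å for C5-C1 at the transition state of the 1,3-dioxolan-2-yl member and lengths of 2.17 Å for N8-C5 and 2.27 Å for C5-C1 at the transition state of the pentafluorophenyl member. Across the pair, the two members are about the same in the N8-C5 distance, the charge on N8 and the charge on C1, all at the transition state. Turning to the other breaking bond, C5-C1 at the transition state of the 1,3-dioxolan-2-yl member, 2.38 Å, is longer than that bond at the transition state of the pentafluorophenyl member, 2.27 Å. On the departing carbon, the charge on C5 at the transition state of the pentafluorophenyl member, 0.20 e, is more positive than that at the transition state of the 1,3-dioxolan-2-yl member, 0.16 e. As for the position on the path, the transition state is late in both members.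

Then there is the end of the step. The reaction energy in electronic energy between the separate, relaxed molecules of the two sides at ωB97M-V/def2-TZVP//B3LYP-D3(BJ)/def2-SVP in the gas phase for the pentafluorophenyl member, 33.5 kcal/mol, and that for the 1,3-dioxolan-2-yl member, 33.7 kcal/mol, are about the same. The barrier in electronic energy above the reactant at its lowest located minimum at B3LYP-D3(BJ)/def2-SVP in the gas phase for the pentafluorophenyl member, 48.2 kcal/mol, is lower than that for the 1,3-dioxolan-2-yl member, 52.4 kcal/mol.

Does the C5-C1 distance at the transition state go along with the barrier here?

In this pair the lower barrier in electronic energy above the reactant at its lowest located minimum at ωB97M-V/def2-TZVP//B3LYP-D3(BJ)/def2-SVP in the gas phase goes with the shorter C5-C1 distance at the transition state.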